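Two bonds have to be made in `c1ccc([N+:1](=[CH2:8])[O-:5])cc1.COC(=O)C[C:7]#[CH:9]>>COC(=O)C[C:7]1=[CH:9][O:5][N:1](c2ccccc2)[CH2:8]1`: C8-C7 and O5-C9. No bond is drawn as broken outright. C8-N1 drops to a single bond, and C7-C9, a triple bond in `C#CCC(=O)OC`, stands as a double bond in the product `COC(=O)CC1=CON(c2ccccc2)C1`.

The step drawn here, read from left to right, is a 1,3-dipolar cycloaddition of a nitrone to an alkyne.

In `[CH2:8]=[N+:1]([O-:5])c1ccccc1` the chain C8, N1, O5 carries the charges: N1 is formally positive, bears the phenyl ring and is joined to C8 by a double bond, and O5 is formally negative. C8 is a methylene end. In the alkyne, C9 bears one hydrogen, and C7 carries the side chain that ends in the ester group. C8 goes to C7 and O5 goes to C9, so the side chain ends up on the carbon joined to C8, and the hydrogen on the carbon joined to O5. The new ring holds five atoms: C7, C9, O5, N1 and C8. The phenyl ring on N1 and the ester side chain on C7 stay outside it, and the product as drawn carries no formal charge.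

Heights and positions along the path have to come from the calculation. In what follows, the level is B3LYP-D3(BJ)/def2-SVP in the gas phase, the energies are given in electronic energy and a barrier is counted from the complex of the two partners, unless something else is named. Bond orders are Wiberg bond orders in the IAO basis.

How far apart do C8 and C7, and O5 and C9, stand on the climb? 25% into the stretch of the path in which the bonds change, the electronic energy at B3LYP-D3(BJ)/def2-SVP in the gas phase stands at 11.4 kcal/mol above the complex of the two partners; C8-C7 is 2.35 Å long (bond order 0.19), O5-C9 is 2.26 Å long (0.19).

Where on this stretch does the transition state lie? The transition state comes at 37% of the stretch of the path in which the bonds change.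

How far have the two new bonds come at that point? Early or late is judged here by the bond orders: on average the two forming bonds have come 30% of their way at the transition state (early under 40%, late over 60%), which makes it early; the place on the way, in per cent of the stretch, is a second measure.

How high is the saddle point? The computed climb is a barrier of 13.0 kcal/mol at B3LYP-D3(BJ)/def2-SVP in the gas phase, in electronic energy, above the complex of the two partners. Beside it stands a barrier of 16.5 kcal/mol at ωB97M-V/def2-TZVP//B3LYP-D3(BJ)/def2-SVP in the gas phase, in electronic energy, above the complex of the two partners. The path runs in one stage.

What lengths and bond orders do C8-C7 and O5-C9 reach where the stretch runs out? 100% into the stretch of the path in which the bonds change, the electronic energy at B3LYP-D3(BJ)/def2-SVP in the gas phase stands at 38.4 kcal/mol below the complex of the two partners; C8-C7 is 1.54 Å long (bond order 0.97), O5-C9 is 1.44 Å long (0.99). The path goes on beyond the point at 100% of that stretch: the energy there is still 7.2 kcal/mol above the minimum at the product end of the path. The calculation gives a reaction energy of -45.6 kcal/mol at B3LYP-D3(BJ)/def2-SVP in the gas phase, in electronic energy, between the minima at the two ends of the path.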